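Reading the groups off the drawing `[H]/N=[CH:4]/[O:2]/[C:5](NO)=[CH:7]/C>>[H]/N=[CH:4]/[CH:7](C)[C:5](NO)=[O:2]`: C5 carries a hydroxyamino group, C7 carries a methyl group and one hydrogen, and C4 carries one hydrogen and an imine nitrogen that bears a hydrogen of its own. The class of this step gathers steps that start from one molecule, drawn from a public data set and recomputed at one level, in each of which, as here, a carbon-carbon bond forms, a carbon-oxygen bond breaks, a carbon-oxygen single bond becomes a double bond and a carbon-carbon double bond becomes a single bond. For the class it counts which bonds change and which of them share an atom, nothing else in the molecule; no member has more than 10 non-hydrogen atoms.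

The reactant `[H]/N=[CH:4]/[O:2]/[C:5](NO)=[CH:7]/C` is an open chain, an enol ether in which O2 bridges C4 and C5. C5 has three neighbours: O2, C7 through the double bond, and the hydroxyamino nitrogen, whose other substituents are a hydrogen and the hydroxyl oxygen. C4 and C7 have no bond between them as drawn; O2 and C5 stand between them along the chain. These four atoms, C4, O2, C5 and C7, are the reacting atoms, and at the saddle point they form a ring of four atoms.

In this step C7-C4 forms and C4-O2 breaks. C5-O2 rises to a double bond, and C7-C5 drops to a single bond.

The product `[H]/N=[CH:4]/[CH:7](C)[C:5](NO)=[O:2]` has a new carbon-carbon bond. C7 now bears four different groups: C4, C5, the methyl group and its hydrogen. C5 is now a carbonyl carbon, with O2 bonded to it alone, and C4 bears C7 where it bore O2.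

In this class one molecule passes through the saddle point; its barriers here are measured from the minimum at the reactant end of the path, at B3LYP-D3(BJ)/def2-SVP, on that level's own geometries and harmonic frequencies, the gas ideal at 1 atm, 298.15 K. A free energy of activation holds more than the electronic barrier: the changes in zero-point energy and thermal enthalpy, and the entropy change times minus the temperature. For this step the calculation gives 45.8 kcal/mol in electronic energy and 44.0 kcal/mol in free energy: its correction is -1.8 kcal/mol. In the 79 steps counted for this class the median correction is -1.8 kcal/mol, four in five from -3.5 kcal/mol to -0.3 kcal/mol; this step's correction lies inside that range. For a further step of the class: its electronic barrier less 1.8 kcal/mol, margin 1.7 kcal/mol: enough in at least four of five counted steps. Here: 44.0 kcal/mol with the median correction, 44.0 kcal/mol by the calculation: 0.0 kcal/mol apart, inside the margin.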